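`C[c:1]1[n:4][n:5](-c2ccc([N+](=O)[O-])cc2)[c:6](=O)[o:8]1`

Two bonds have to break in this step, C1-O8 and N5-C6, and no new bond forms between atoms that were apart. Both lie in the ring of the reactant, `C[c:1]1[n:4][n:5](-c2ccc([N+](=O)[O-])cc2)[c:6](=O)[o:8]1`, and their loss opens that ring and divides it into two molecules. The reactant is built on a five-membered ring of one oxygen, two nitrogen and two carbon atoms. Going round the ring, the atoms run in the order C1, N4, N5, C6, O8, and O8 is bonded back to C1. C1 carries a methyl group, and N4 carries no substituent. N5 carries a phenyl ring with a nitro group in the para position. C6 is a carbonyl carbon: besides its two ring neighbours, N5 and O8, it holds an oxygen atom outside the ring, which bears no label. One of the two products takes C6, O8 and that carbonyl oxygen away as carbon dioxide, `O=[C:6]=[O:8]`, and in it C6-O8 rises to a double bond. The other product is `C[C:1]#[N+:4][N-:5]c1ccc([N+](=O)[O-])cc1`, an open chain built on C1, N4 and N5, and in it C1-N4 rises to a triple bond. N4 and N5 stay bonded to each other; N4 bears a formal positive charge and N5 a formal negative charge. The methyl group stays on C1, at one end of this chain, and the phenyl ring stays on N5, at the other end, with its nitro group still in the para position. As drawn, no bond inside the methyl group, the phenyl ring or the nitro group changes.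

This reaction's class has a card, which rests on 33 reactions of our own computing; each is, as drawn, a loss of carbon dioxide from a 1,3,4-oxadiazol-2(3H)-one to a nitrile imine, and has a path that joins its two ends; all of them start from a 1,3,4-oxadiazol-2(3H)-one with a methyl, phenyl or pentafluorophenyl group at position 5 and a carbon-bound group on the nitrogen at position 3; the card was counted without this reaction, of which the same holds. A barrier counts from the minimum at the reactant end of the path; all energies are electronic, at ωB97M-V/def2-TZVP//B3LYP-D3(BJ)/def2-SVP in the gas phase. On the card the middle eight tenths of the barriers run from 57.3 kcal/mol to 60.1 kcal/mol, around a median of 59.2 kcal/mol: that median is the estimate for this reaction. As an estimate for a member left out, the median of the others has a mean absolute error of 0.9 kcal/mol; for 88% of the members it lies within two kcal/mol. Computed for this reaction itself, the barrier is 58.7 kcal/mol. This barrier lies inside the span in which eight of ten of the card's barriers lie. The estimate came out 0.5 kcal/mol too high, a miss about as large as the card's mean error of 0.9 kcal/mol. At the saddle point, C1-O8: between 2.27 Å and 2.46 Å in eight of ten of the card's reactions, 2.30 Å in their median, which is the estimate, 2.25 Å in the calculation, 0.05 Å apart; N5-C6: between 1.66 Å and 1.78 Å in eight of ten of the card's reactions, 1.76 Å in their median, which is the estimate, 1.80 Å in the calculation, 0.04 Å apart. By how far its bonds have changed, this is a late transition state.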